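Looking at `CC(N)CNC(=O)C#N` going to `C=CN` and `N#CC1(O)CN1`, the forecaster pictured a fragmentation shaped like a retro-ene reaction. The labelled version, for my own bookkeeping, is `N#C[C:5](N[CH2:3][CH:7](N)[CH3:8])=[O:6]>>N[CH:7]=[CH2:8].N#C[C:5]1([OH:6])N[CH2:3]1`. From the drawing alone: H8 starts on the methyl carbon C8 and ends on the carbonyl oxygen O6. C7-C3 breaks, which frees the enamine fragment. C3-C5 forms, which closes a three-membered ring with the amide nitrogen. C5 ends up tetrahedral, carrying the cyano group, the new hydroxyl group and the ring. The reacting atoms make a ring of six at the transition state.

The forecaster reasoned that the barrier should be pushed up by several costs. It argued that a carbon-carbon single bond would be given up and only partly repaid by the new one in a small ring, and that the carbonyl pi bond would be sacrificed as well. The forecaster thought the amino group on C7 would help the developing double bond, and it thought the cyano group on C5 would make that carbon more welcoming to the incoming C3. These aids were expected to be small against the reorganization, so the barrier was expected to lie above that of an ordinary retro-ene reaction.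

On geometry, the forecaster pictured the migrating hydrogen roughly midway between its two partners. The new carbon-carbon bond was expected to be the most demanding change and should therefore still be long at the saddle point. The forecaster judged the bonding changes overall to be about midway, so it expected a central transition state.

Now the calculation. It finds a single imaginary frequency of 339i cm-1, and the path runs in one stage. The geometry of the saddle point comes out as 1.74 Å for C3-C5 and 1.68 Å for O6-H8 and 2.53 Å for C7-C3 and 1.14 Å for C8-H8 at the transition state. For reference, the calculation gives C7-C3 measuring 1.55 Å at the reactant end of the path and C8-H8 measuring 1.10 Å.

A note on definitions: the charges are IAO charges and the bond orders are of Wiberg's kind, in the IAO basis, at B3LYP-D3(BJ)/def2-SVP. With that in hand, C3-C5 has covered 62% of the way to its product bond order at the transition state, and C7-C3 has covered 79% of the way to its product bond order. On the hydrogen side, O6-H8 has covered 17% of the way to its product bond order, and C8-H8 has covered 21% of the way to its product bond order. As for the sequence, along the path O6-H8 lags behind C3-C5, and along the path C8-H8 and O6-H8 change together. The calculation also gives a synchronicity of 0.61 at the transition state, and on average the four forming and breaking bonds stand at 45% of their change in bond order at the transition state.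

Energies next, with the convention stated once: what follows is electronic energy at ωB97M-V/def2-TZVP on geometries from B3LYP-D3(BJ)/def2-SVP in the gas phase wherever nothing else is named, with each barrier counted from the minimum at the reactant end of the path. The calculation gives a barrier of 85.8 kcal/mol in electronic energy above the minimum at the reactant end of the path at ωB97M-V/def2-TZVP//B3LYP-D3(BJ)/def2-SVP in the gas phase. Across the levels, the same saddle point gives a barrier in electronic energy above the minimum at the reactant end of the path in the gas phase of 82.6 kcal/mol at B3LYP-D3(BJ)/def2-SVP, 84.6 kcal/mol at M06-2X/def2-TZVP and 85.8 kcal/mol at ωB97M-V/def2-TZVP. For the whole step the calculation gives a reaction energy of 47.4 kcal/mol in electronic energy between the minima at the two ends of the path at ωB97M-V/def2-TZVP//B3LYP-D3(BJ)/def2-SVP in the gas phase.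

Verdicts, item by item. On the barrier: the blind forecast of 62.0 kcal/mol for the barrier in electronic energy above the minimum at the reactant end of the path at ωB97M-V/def2-TZVP//B3LYP-D3(BJ)/def2-SVP in the gas phase came out 23.8 kcal/mol too low. On the new carbon-carbon bond: the blind forecast of 2.10 Å for C3-C5 at the transition state came out 0.36 Å too long. On the new bond to hydrogen: the forecast of 1.30 Å for O6-H8 came out 0.38 Å too short. On the position of the saddle point: the blind forecast that the transition state would be central holds: the saddle point is central.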